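`C[C@@:3]12CC[C@@H:7]([N:9]=[N:8]1)[N:1]=[N:4]2>>C[C:3]1=[N:8][N:9]=[CH:7]CC1.[N:1]#[N:4]`

`C[C@:3]12C[C@H](C(F)(F)F)[C@H:7]([N:9]=[N:8]1)[N:1]=[N:4]2>>C[C:3]1=[N:8][N:9]=[CH:7][C@@H](C(F)(F)F)C1.[N:1]#[N:4]`

The pair shown is made of two reactions of a single class: each time, from left to right as drawn, a retro-Diels-Alder loss of dinitrogen from the bridged adduct of an azine and an alkene or allene.

The hydrogen member and the trifluoromethyl member differ at one carbon of a two-carbon bridge: it carries two hydrogen atoms in the hydrogen member, and one hydrogen atom and a trifluoromethyl group in the trifluoromethyl member. On the left-hand side of each reaction stands one bridged bicyclic molecule, with C3, which bears a methyl group, and C7 as its bridgeheads. Three bridges join these two atoms: the nitrogen pair N4 and N1, the nitrogen pair N8 and N9, and the two-carbon bridge. On the right-hand side stand two molecules: a six-membered ring that holds C3, N8, N9 and C7, and dinitrogen, made of N1 and N4. C3-N4 and N1-C7 are gone. C3-N8 rises to a double bond, as does C7-N9, N9-N8 drops to a single bond, and N4-N1 rises to a triple bond. On the left-hand side, the carbon bearing the trifluoromethyl group is bonded to C7, and a methylene carbon separates it from C3. On the right-hand side, the group stands on that same carbon of the six-membered ring, next to C7.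

Lower means further towards the negative; at 1.0 kcal/mol or less apart, two reaction energies are too close to call; reactants and products keep the structures optimised at B3LYP-D3(BJ)/def2-SVP, where their harmonic frequencies are computed as well; what is compared throughout is the reaction energy at B3LYP-D3(BJ)/def2-SVP in the gas phase; both reaction energies are defined alike: the difference between the separate, relaxed molecules of the two sides, with the left-hand side subtracted; each free energy is that of ideal gases at 1 atm and 298.15 K; both reactions split one molecule into two; the entropy gained with the new free motion enters only the free energy, with a minus sign.

In electronic energy, -32.3 kcal/mol is computed as the reaction energy of the hydrogen member, -34.1 kcal/mol as that of the trifluoromethyl member; the two differ by 1.8 kcal/mol, with the trifluoromethyl member the lower.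

In free energy the hydrogen member shows a reaction energy of -47.5 kcal/mol, the trifluoromethyl member one of -49.4 kcal/mol, so that the trifluoromethyl member lies 1.9 kcal/mol lower.

On paper, the trifluoromethyl member's reaction forwards and the hydrogen member's backwards add up to an exchange, whose energy is the trifluoromethyl member's reaction energy less the hydrogen member's.

From electronic energy to free energy, -15.2 kcal/mol is the shift of the hydrogen member's reaction energy and -15.3 kcal/mol that of the trifluoromethyl member's; the difference between the two changes by 0.1 kcal/mol, from -1.8 kcal/mol to -1.9 kcal/mol.

From 385 reactions of this class 416 pairs were formed and counted: the median sizes are 15.3 kcal/mol for the shift of a reaction energy and 0.2 kcal/mol for the change of a difference; in eight pairs out of ten the change stays at 0.4 kcal/mol or less; a lower member is named in electronic energy in 191 pairs; in free energy that member stays lower in 174, gives way in none, and the call is too close in 17; this pair is one of the pairs counted for the class.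

If a further pair from the class is to be judged, carry the difference in electronic energy over unchanged; eight times out of ten the difference in free energy lies within 0.4 kcal/mol of that; of the 191 ranked pairs the ranking survives in 174; single reaction energies are shifted at least twice as much, 15.3 kcal/mol against 0.2 kcal/mol in the median; the 0.4 kcal/mol reflects how the differences scatter, not how accurate the harmonic treatment is.

This pair's own difference changes by 0.1 kcal/mol between the two settings, within the rule's 0.4 kcal/mol; the trifluoromethyl member stays the lower member, in electronic energy and in free energy.

How often such an estimate holds was counted on some computed cases of the class; for further cases it may hold less often.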